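Which groups sit on the reacting atoms? They can be read off the step as drawn, `[H]/N=[C:9](N)\[N+:7]([NH-:3])=[CH:6]/C>>[H]/N=[C:9](/N)[NH:3]/[N:7]=[CH:6]/C`. Its class: steps of two public data sets, computed anew, in which bonds between the same elements form, break and change their order in the same pattern.

What is the reactant? Its centre is N7, which carries the formal positive charge and has three neighbours: C9, N3 and C6. N3 carries the formal negative charge, and besides N7 it bears one hydrogen and nothing else. C6 is joined to N7 by a double bond and bears one hydrogen and a methyl group. C9 is joined to N7 by a single bond, and it also bears an amino group and an imino group, so three nitrogen atoms surround this carbon.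

Which bonds change? One bond forms and one breaks. N3-C9 is the new bond and C9-N7 is the bond that is lost. C9, with its amino and imino groups, thus passes from N7 to the neighbouring N3, and the nitrogen-nitrogen bond stands in both structures. The double bond at C6 is drawn on both sides of the arrow, and the methyl group stays on C6.

What is new in the product? The molecule is neutral as drawn, with both formal charges gone. N3 now bears C9 in addition to its hydrogen and N7, so C9 again has three nitrogen neighbours, with N3 in the place of N7. N7 is left with two neighbours, N3 and C6.

Geometries from B3LYP-D3(BJ)/def2-SVP; on them electronic energies in the gas phase, barriers from the minimum at the reactant end of the path. -0.1 kcal/mol: by so much this step's barrier moves from M06-2X/def2-TZVP, 36.4 kcal/mol, to ωB97M-V/def2-TZVP, 36.3 kcal/mol. Its class, 59 steps computed alike, has a median of -0.1 kcal/mol for that change, with eight of ten from -1.8 kcal/mol to +0.6 kcal/mol: this step lies inside that span. The class's median move, -0.1 kcal/mol, is small: what counts on a next step of this class computed alike is the allowance: the barrier at M06-2X/def2-TZVP with the median added came within 1.7 kcal/mol of the barrier at ωB97M-V/def2-TZVP in eight of ten or more of these steps. On this step itself 36.4 kcal/mol with the median added gives 36.3 kcal/mol, 0.0 kcal/mol from the 36.3 kcal/mol at ωB97M-V/def2-TZVP: within that allowance; taken as it is, the barrier at M06-2X/def2-TZVP misses that at ωB97M-V/def2-TZVP by 0.1 kcal/mol; this step is itself among the 59 steps counted.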